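`O=[c:1]1[o:9][c:7](-c2cccc(-c3ccccn3)c2)[n:8][s:5]1`

What sits on the reacting atoms as drawn? C1 is a carbonyl carbon: it bears an exocyclic oxygen by a double bond, and its two other bonds go to O9 and S5. C7 bears the one carbon substituent of the heterocycle, a benzene ring. That benzene ring carries a pyridine ring at the meta position to C7, joined through the pyridine carbon next to the pyridine nitrogen. O9, N8 and S5 bear no substituent.

How are the atoms of the heterocycle linked? It is a five-membered ring. Going round from C1, the ring runs to O9, C7, N8 and S5 and back to C1. With localised bonds written in, C7 and N8 share a double bond.

The reaction as drawn is `O=[c:1]1[o:9][c:7](-c2cccc(-c3ccccn3)c2)[n:8][s:5]1>>O=[C:1]=[O:9].c1ccc(-c2cccc([C:7]#[N+:8][S-:5])c2)nc1`.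

As drawn, from left to right, this step is a loss of carbon dioxide from a 1,3,4-oxathiazol-2-one to a nitrile sulfide.

Which bonds change between which atoms? Two ring bonds break in the same step: C7-O9 and S5-C1. That leaves one fragment holding C1, O9 and the exocyclic oxygen, and another holding C7, N8 and S5 with the two aromatic rings.

What is new in the products? C1-O9 rises to a double bond, and C1 now bears two doubly bonded oxygens and nothing else. C7-N8 rises to a triple bond, with C7 still bearing the benzene ring. N8 now carries a positive formal charge. S5 is now terminal, attached to N8 alone, and carries a negative formal charge.

Gas phase, electronic energies, barriers from the reactant at its lowest located minimum; the geometries come from B3LYP-D3(BJ)/def2-SVP. This step's barrier reads 40.3 kcal/mol at M06-2X/def2-TZVP and 41.3 kcal/mol at ωB97M-V/def2-TZVP, a move by +1.0 kcal/mol. In its class, 170 steps computed alike, the same change comes to +1.1 kcal/mol in the median and to between +0.7 kcal/mol and +1.2 kcal/mol in eight of ten: this step lies inside that span. A next step of this class computed alike: its barrier at M06-2X/def2-TZVP plus the class's median, give or take 0.4 kcal/mol, is what to expect at ωB97M-V/def2-TZVP: it held in eight of ten or more of these steps. For this step too the sum came within the allowance: 41.4 kcal/mol, 0.1 kcal/mol from its barrier at ωB97M-V/def2-TZVP; without the median added the miss is 1.0 kcal/mol; this step is itself among the 170 steps counted.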